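How far apart do the barriers of this step lie in two kinds of calculation on one set of geometries, where does the step stand among its class, and what allowance does a next step of the class take? In `CC/[N:9]=[C:1](\C)[CH-:5][N+:2]#[C:6]c1cccc(C#N)c1>>CC[n:9]1[c:1](C)[cH:5][n:2][c:6]1-c1cccc(C#N)c1`, an ethyl group sits on N9, a methyl group sits on C1, and C6 carries a phenyl ring with a cyano group in the meta position. The step drawn here, read from left to right, is a ring closure of a C-imidoyl nitrile ylide to an imidazole. The reactant is an open chain: N9 is joined by a double bond to C1, C1 by a single bond to C5, C5 by a single bond to N2, and N2 by a triple bond to C6. C5 bears one hydrogen and the formal negative charge, and N2 bears the formal positive charge. The two ends of this chain, N9 and C6, are the atoms that meet: C6-N9 forms. In the same step, C1-N9 drops to a single bond, C5-C1 rises to a double bond, and C6-N2 drops to a double bond. The new bond closes the five-membered ring of the product, which carries no formal charge; N9 now bears C6 in addition to C1 and the ethyl group, and C6 stands between N9 and N2 with the phenyl ring as its third neighbour. Geometries from B3LYP-D3(BJ)/def2-SVP; on them electronic energies in the gas phase, barriers from the reactant at its lowest located minimum. This step's barrier is 2.4 kcal/mol at B3LYP/def2-SVP and 1.7 kcal/mol at B3LYP-D3(BJ)/def2-SVP: it moves by -0.7 kcal/mol. Computed alike, 77 steps of its class show a median move of -1.0 kcal/mol; eight of ten are found in the span from -1.4 kcal/mol to -0.4 kcal/mol: this step lies inside that span. The B3LYP-D3(BJ)/def2-SVP barrier of a next step computed alike is estimated from its B3LYP/def2-SVP barrier by adding the class's median, and 0.6 kcal/mol is the allowance: it held in eight of ten or more of these steps. With nothing added this step's barriers at B3LYP/def2-SVP and at B3LYP-D3(BJ)/def2-SVP lie 0.7 kcal/mol apart; the sum comes to 1.4 kcal/mol with the median, 0.3 kcal/mol away: within the allowance. The 77 steps counted do not include this step.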